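Start with the groups at the reacting atoms of this step: `CC(=O)N[C@H]1C[C@@H:6]2[CH:9]=[N:8][C@@:2]1(C)[N:1]=[N:3]2>>CC(=O)N[C@H]1C[CH:6]=[CH:9][N:8]=[C:2]1C.[N:3]#[N:1]`. As drawn, from left to right, this step is a retro-Diels-Alder loss of dinitrogen from the bicyclic adduct of an azine and an alkene. What sits at C2, then? You find a methyl group there and no hydrogen, and right beside C2 stands the ring carbon that carries the acetamido group. And at C6? One hydrogen, with a methylene group next door that links C6 to that same acetamido-bearing carbon. Now read the reactant as a bicycle: C2 and C6 are its bridgeheads, and three two-atom bridges join them. One is N1-N3, drawn double; one is C9-N8, also drawn double, with one hydrogen on C9; the third is the saturated two-carbon bridge. Which bonds must go? C2-N1 and N3-C6 break, and N1-N3 leaves as the triple bond of dinitrogen. What is new in the six-membered ring left behind? C2-N8 rises to a double bond at the carbon with the methyl group, C6-C9 rises to a double bond at the carbon with the lone hydrogen, and C9-N8 drops to a single bond.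

Counted from the reactant at its lowest located minimum: electronic energies, gas phase, geometries from B3LYP-D3(BJ)/def2-SVP throughout. 6.8 kcal/mol at B3LYP-D3(BJ)/def2-SVP, 10.4 kcal/mol at ωB97M-V/def2-TZVP: this step's barrier moves by +3.6 kcal/mol between the two. Of its class 376 steps are computed alike: for them that move has a median of +3.3 kcal/mol, and eight of ten lie between +2.8 kcal/mol and +3.8 kcal/mol: this step lies inside that span. For a next step of this class computed alike, add the class's median to its barrier at B3LYP-D3(BJ)/def2-SVP and allow 0.5 kcal/mol either way for the barrier at ωB97M-V/def2-TZVP: in the class itself that held for eight of ten or more of the steps. Left as it stands, this step's 6.8 kcal/mol at B3LYP-D3(BJ)/def2-SVP lies 3.6 kcal/mol from its barrier at ωB97M-V/def2-TZVP; with the median added the sum reads 10.1 kcal/mol and misses by 0.3 kcal/mol: within the allowance. This step is itself among the 376 steps counted.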